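`CC(=O)O[C:6]1=[CH:9][C@H:3](C)[S:8](=O)(=O)[CH2:1]1`

Two bonds have to break, C3-S8 and C1-S8, and with them the ring opens and S8 departs; in the same step, C3-C9 rises to a double bond, C6-C1 rises to a double bond, and C9-C6 drops to a single bond. The whole change is written `CC(=O)O[C:6]1=[CH:9][C@H:3](C)[S:8](=O)(=O)[CH2:1]1>>CC(=O)O[C:6](/[CH:9]=[CH:3]/C)=[CH2:1].O=[S:8]=O`.

The reactant, `CC(=O)O[C:6]1=[CH:9][C@H:3](C)[S:8](=O)(=O)[CH2:1]1`, is a cyclic sulfone. Its ring is five-membered, with four carbon atoms and one sulfur atom. S8 is bonded to C1 and C3 in the ring and carries two oxygen atoms, each by a double bond. C1 is a methylene group joined to S8 and C6. C6 and C9 share the ring's double bond, and C9 bears one hydrogen. C6 carries an acetoxy group, attached through its ester oxygen. C3 bears a methyl group and one hydrogen, and it is a stereogenic centre, drawn with a defined configuration.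

The organic product, `CC(=O)O[C:6](/[CH:9]=[CH:3]/C)=[CH2:1]`, is an open-chain diene whose four carbons run in the order C1, C6, C9, C3. C1 is a methylene end, with its two hydrogens and no other group. The acetoxy group stays on C6, an inner carbon of the diene, attached through the same oxygen, and the acetyl part of the ester is unchanged. C9, the other inner carbon, keeps its hydrogen. The methyl group stays on C3, at the other end of the chain, and C3 keeps its hydrogen too. The double bond between C3 and C9 is drawn in the (E) form, and C3 is no longer stereogenic. The second product is sulfur dioxide, `O=[S:8]=O`, made up of S8 and its two oxygen atoms.

For this reaction's class there is a card, counted over 36 reactions that we computed ourselves; as drawn, each is a cheletropic loss of sulfur dioxide from a 3-sulfolene to a diene, and each has a path that joins its two ends; all of them are computed here along the path that forms the new stereogenic double bond in the (E) form, start from a 3-sulfolene with groups at position 2 or 5 and at position 3 or 4, and vary in the group on a double-bond carbon of 3-sulfolene, with a fixed methyl group on the saturated ring carbon on the far side of the double bond. Energies are electronic energies at ωB97M-V/def2-TZVP//B3LYP-D3(BJ)/def2-SVP in the gas phase; a barrier counts from the minimum at the reactant end of the path. The card's median barrier is 32.4 kcal/mol, and eight of ten of its barriers lie between 31.3 kcal/mol and 33.3 kcal/mol. The card's test on itself: each member is left out in turn and given the median of the others; the mean absolute error is 0.7 kcal/mol, and 97% of the estimates lie within two kcal/mol. Left out in its turn, this reaction is given 32.5 kcal/mol. Computed for this reaction itself, the barrier is 32.3 kcal/mol. Against the card's middle eight tenths this barrier lies inside the span. At 0.2 kcal/mol too high, the estimate's miss is smaller than the card's mean error of 0.7 kcal/mol. At the saddle point, C3-S8: between 2.42 Å and 2.48 Å in eight of ten of the card's reactions, 2.46 Å by the card's estimate, 2.45 Å in the calculation; C1-S8: between 2.10 Å and 2.20 Å in eight of ten of the card's reactions, 2.14 Å by the card's estimate, 2.15 Å in the calculation. Judged by how far the bond changes have come, the transition state is central.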